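`COc1cc2[C@H]3[C@H](CCN3c3ccc(OC)c(O)c3)[C@H]3N(CCC3)c2[c:2]c1OC[CH:4]=[CH2:9]`

C2 is an aromatic carbon that carries an unpaired electron and no hydrogen. One of its ring neighbours bears a ring nitrogen; the other bears the allyloxy group, and the next ring carbon along bears a methoxy group: `COc1cc2[C@H]3[C@H](CCN3c3ccc(OC)c(O)c3)[C@H]3N(CCC3)c2[c:2]c1OC[CH:4]=[CH2:9]>>c1(cc(N2[C@H]3c4c(N5[C@H]([C@H]3CC2)CCC5)[c:2]2[CH2:9][CH:4]COc2c(OC)c4)ccc1OC)O`. In the allyl group the oxygen is bonded to a methylene carbon, that methylene is bonded to C4, and C4 is double-bonded to the terminal carbon C9. A second aromatic ring, with hydroxyl and methoxy groups, hangs on the other nitrogen.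

What happens here is an attack of an aryl radical on an allyl group that closes a six-membered ring.

The bond that forms is C9-C2, and C9-C4 falls to a single bond. In the product the unpaired electron sits on C4, inside the new ring, and C2 bears C9.

How near does C9 come to C2 at the saddle, and how much of the double bond has gone there? The reactant has a C9-C4 separation of 1.32 Å at the start of the path. The transition state has C9-C2 at 2.29 Å in the transition structure and a C9-C4 distance of 1.35 Å in the transition state. The product has a C9-C2 length of 1.52 Å at the product end of the path and a C9-C4 distance of 1.49 Å at the path's end.

Now the energies. The energies and geometries were obtained with a neural network potential named OrbMol v2. For everything below, gas-phase free energy (298 K, 1 atm, low modes treated after Grimme) is meant, measured from the path's first minimum.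

How high is the barrier to this ring closure? The computation returns an 8.6 kcal/mol barrier. And what lies on the far side of it? The ring closure comes out with a reaction energy of -27.2 kcal/mol from one end of the path to the other. The path was followed from a single initial conformer. The potential was trained to match ωB97M-V in def2-TZVPD.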